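The groups on the reacting atoms can be read directly from the drawn reactant, `C/[C:8](=[CH:2]/[C:5](C(F)(F)F)=[O:4])[O:3][C:1](=O)c1ccncc1`. C8 carries a methyl group, the ester oxygen O3 and a double bond to C2, a chain carbon that bears one hydrogen. C5, bonded to C2, carries a trifluoromethyl group and the ketone oxygen O4. O3 links C8 to C1, the carbonyl carbon of the ester. C1 has its own carbonyl oxygen and is bonded to a pyridine ring, at the ring carbon opposite the ring nitrogen. The reacting atoms therefore make up an open chain, running C1, O3, C8, C2, C5, O4, and O4 has no bond to C1 as drawn.

In the reaction, C1 passes from one oxygen to the other, taking its carbonyl oxygen and the pyridine ring with it: the new bond O4-C1 forms and O3-C1 breaks. In the same step, C5-C2 and C8-O3 each rise to a double bond, while O4-C5 and C2-C8 each drop to a single bond. As drawn, no bond within the pyridine ring, the methyl group or the trifluoromethyl group changes.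

The product is an isomer of the reactant, `C[C:8](/[CH:2]=[C:5](/C(F)(F)F)[O:4][C:1](=O)c1ccncc1)=[O:3]`. O3 is now the carbonyl oxygen of a methyl ketone, with the methyl group still on C8. C2 keeps its hydrogen and is joined by its double bond to C5. C5 keeps the trifluoromethyl group and now bears O4, the ester oxygen that links C5 to C1. The reactant has its ester oxygen on the methyl-bearing carbon and its ketone oxygen on the trifluoromethyl-bearing carbon; in the product these two roles are exchanged.

A card of this reaction's class is counted over 35 reactions that we have computed ourselves, each with a path that joins its two ends; each is, as drawn, a 1,5-shift of an acyl group between the two oxygens of an enol ester of a 1,3-dicarbonyl compound; all of them start from an enol formate, acetate or other ester formed at the acetyl group of a 1,3-diketone, or an enol acetate formed at the formyl group of a 3-oxoaldehyde, and have 14 to 23 non-hydrogen atoms in all; the card was counted without this reaction, of which the same holds. A barrier counts from the minimum at the reactant end of the path; all energies are electronic, at ωB97M-V/def2-TZVP//B3LYP-D3(BJ)/def2-SVP in the gas phase. On the card the middle eight tenths of the barriers run from 12.4 kcal/mol to 16.6 kcal/mol, around a median of 14.5 kcal/mol: that median is the estimate for this reaction. The card's test on itself: each member is left out in turn and given the median of the others; the mean absolute error is 1.1 kcal/mol, and 77% of the estimates lie within two kcal/mol. Calculated, this reaction's barrier is 17.2 kcal/mol. Against the card's middle eight tenths this barrier lies over the span's upper end. The estimate came out 2.7 kcal/mol too low, a miss larger than the card's mean error of 1.1 kcal/mol. At the saddle point, for O4-C1 the card's middle eight tenths run from 1.67 Å to 1.78 Å; the median of all, 1.75 Å, is the estimate; the calculated length, 1.77 Å, lies 0.02 Å from it; for O3-C1 the card's middle eight tenths run from 1.68 Å to 1.80 Å; the median of all, 1.76 Å, is the estimate; the calculated length, 1.77 Å, lies 0.01 Å from it. The saddle point is central, judged by how far the bond changes have come.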